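`CS[C:5](=[S:2])[O:1][c:7]1ccccc1F`

The bonds at stake are C7-O1 and C7-S2, and the drawn reaction places them: `CS[C:5](=[S:2])[O:1][c:7]1ccccc1F>>CS[C:5]([S:2][c:7]1ccccc1F)=[O:1]`. C7-O1 breaks and C7-S2 forms, so the ring, bound through C7, ends up on S2 in place of O1. In the same step O1-C5 rises to a double bond and C5-S2 drops to a single bond. The sulfur that carries the methyl group stays on C5 throughout.

As drawn, from left to right, this step is a 1,3 shift of an aryl group from oxygen to sulfur in O-aryl thiono compounds.

How high is the saddle point between these two structures, and what does "the barrier" mean for one and the same saddle point? A convention has to come first: energies are given in electronic energy at ωB97M-V/def2-TZVP//B3LYP-D3(BJ)/def2-SVP in the gas phase and a barrier is counted from the reactant at its lowest located minimum, unless something else is named. The saddle point of this step presents a barrier that comes to 41.8 kcal/mol in electronic energy above the reactant at its lowest located minimum at ωB97M-V/def2-TZVP//B3LYP-D3(BJ)/def2-SVP in the gas phase.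

Does that number stay put once the molecule is allowed its vibrations? Zero-point energy is the first correction, and with it the step shows a barrier that comes to 40.2 kcal/mol in electronic energy with zero-point energy above the reactant at its lowest located minimum at ωB97M-V/def2-TZVP//B3LYP-D3(BJ)/def2-SVP in the gas phase. Next comes the enthalpy, with a barrier that comes to 40.1 kcal/mol in enthalpy above the reactant at its lowest located minimum at ωB97M-V/def2-TZVP//B3LYP-D3(BJ)/def2-SVP in the gas phase.

What does the free energy of activation say? It is the gap up to the saddle point, the quantity on which a rate constant depends. In the harmonic treatment the step has a barrier that comes to 41.0 kcal/mol in free energy (harmonic, 1 atm) above the reactant at its lowest located minimum at ωB97M-V/def2-TZVP//B3LYP-D3(BJ)/def2-SVP in the gas phase. The treatment of the low modes is the next choice, and the form after Grimme brings a barrier that comes to 40.4 kcal/mol in free energy (low modes after Grimme, 1 atm) above the reactant at its lowest located minimum at ωB97M-V/def2-TZVP//B3LYP-D3(BJ)/def2-SVP in the gas phase.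

The last choice is the standard state. The harmonic treatment then shows a barrier that comes to 41.0 kcal/mol in free energy (harmonic, 1 M) above the reactant at its lowest located minimum at ωB97M-V/def2-TZVP//B3LYP-D3(BJ)/def2-SVP in the gas phase. With the low modes after Grimme, the step has a barrier that comes to 40.4 kcal/mol in free energy (low modes after Grimme, 1 M) above the reactant at its lowest located minimum at ωB97M-V/def2-TZVP//B3LYP-D3(BJ)/def2-SVP in the gas phase.

What of the starting point of the count? Back in electronic energy, the path has a zero of its own, and on it the step shows a barrier that comes to 41.8 kcal/mol in electronic energy above the minimum at the reactant end of the path at ωB97M-V/def2-TZVP//B3LYP-D3(BJ)/def2-SVP in the gas phase.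

Where does the step lead? The product is `CSC(=O)Sc1ccccc1F`, with the ring on sulfur and the carbon-oxygen double bond in place. The step has a reaction energy of -15.1 kcal/mol in electronic energy between the minima at the two ends of the path at B3LYP-D3(BJ)/def2-SVP in the gas phase. The step shows a reaction energy of -16.6 kcal/mol in electronic energy between the minima at the two ends of the path at ωB97M-V/def2-TZVP//B3LYP-D3(BJ)/def2-SVP in the gas phase.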